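`[CH2:9]=[S+:1][O-:3].CO[CH:7]=[CH2:6]>>CO[C@H:7]1[O:3][S:1][CH2:9][CH2:6]1`

`[CH2:9]=[S+:1][O-:3].COC(=O)[CH:7]=[CH2:6]>>COC(=O)[C@@H:7]1[O:3][S:1][CH2:9][CH2:6]1`

One class holds both reactions shown: taken from left to right as drawn, either one is a 1,3-dipolar cycloaddition of a sulfine (a thiocarbonyl oxide) to an alkene.

The methoxy member and the methoxycarbonyl member start from the same sulfine, with C9 as its methylene end, S1 in the middle and O3 at the other end. On the left-hand side of each reaction, that sulfine stands beside an alkene whose double bond joins C6 and C7. On the right-hand side stands a single molecule, a five-membered ring running C7, O3, S1, C9, C6. The right-hand side has two bonds that the left-hand side lacks: C9-C6 and O3-C7. C9-S1 drops to a single bond, C6-C7 drops to a single bond, and the charges drawn on S1 and O3 are gone. The one group changed sits on C7: a methoxy group, joined through its oxygen, or a methoxycarbonyl group, joined through its carbonyl carbon. On the left-hand side C7 is an alkene carbon, and on the right-hand side it is the ring carbon bonded to O3, so on both sides the group stands directly on an atom whose bonds change.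

The four numbers rest on the structures optimised in the gas phase; both reaction energies are defined alike: the difference between the separate, relaxed molecules of the two sides, with the left-hand side subtracted; lower means more negative or less positive, and a lower member is named only where the two differ by more than 1.0 kcal/mol; neither the kind of energy nor the level changes: each number is an electronic reaction energy at B3LYP-D3(BJ)/def2-SVP.

The methoxy member has a reaction energy of -50.5 kcal/mol in the gas phase, the methoxycarbonyl member one of -43.6 kcal/mol: the methoxy member is lower in reaction energy by 6.9 kcal/mol.

In a conductor-like polarizable continuum model of toluene, -48.9 kcal/mol is computed as the reaction energy of the methoxy member, -42.2 kcal/mol as that of the methoxycarbonyl member; the difference comes to 6.7 kcal/mol, and the lower value belongs to the methoxy member.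

Run the methoxycarbonyl member's reaction forwards and the methoxy member's backwards, on paper: the energy of that exchange is the methoxycarbonyl member's reaction energy less the methoxy member's.

The shifts from the gas phase to the conductor-like model of toluene are +1.6 kcal/mol (the methoxy member) and +1.4 kcal/mol (the methoxycarbonyl member): the difference goes from +6.9 kcal/mol to +6.7 kcal/mol, a change of 0.2 kcal/mol.

For 480 pairs from 376 reactions of the class, one reaction energy shifts by 1.8 kcal/mol and a pair's difference by 0.3 kcal/mol (median sizes); in eight pairs out of ten the difference changes by 0.5 kcal/mol at most; ranking is possible in the gas phase for 374 pairs: in the conductor-like model of toluene the ranking comes out the same in 364, opposite in none, too close to call in 10; that count includes this pair.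

Given a further pair from this class, take the difference in the conductor-like model of toluene to be its value in the gas phase: within 0.5 kcal/mol of that value eight times out of ten; the lower member stays the lower in 364 of 374 pairs that can be ranked; the 0.3 kcal/mol of a difference compares with 1.8 kcal/mol for a reaction energy on its own: at least double; the counts compare one setting with the other and give no verdict on the continuum model.

This pair's own difference changes by 0.2 kcal/mol between the two settings, within the rule's 0.5 kcal/mol; in the gas phase as in the conductor-like model of toluene, the lower reaction energy belongs to the methoxy member.

How often such an estimate holds was counted on some computed cases of the class; for further cases it may hold less often.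

A basis as small as def2-SVP describes oxidised sulfur poorly. The gas-phase reaction energies are better taken from ωB97M-V/def2-TZVP, which on the same geometries gives -41.0 kcal/mol for the methoxy member and -34.5 kcal/mol for the methoxycarbonyl member.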